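`Cl[C:9]([CH:7]=[CH2:2])=[CH2:6].O=C1C=CC(=O)[CH:8]=[C:3]1Cl`

Two bonds have to be made: C2-C3 forms and C6-C8 forms. None is broken outright. Within the diene `[CH2:2]=[CH:7][C:9](=[CH2:6])Cl`, C2-C7 drops to a single bond, C9-C6 drops to a single bond, and C7-C9 rises to a double bond. In the quinone `O=C1C=CC(=O)[C:3](Cl)=[CH:8]1`, C3-C8 drops to a single bond. With labels the whole step is `Cl[C:9]([CH:7]=[CH2:2])=[CH2:6].O=C1C=CC(=O)[CH:8]=[C:3]1Cl>>O=C1C=CC(=O)[C@@H:8]2[CH2:6][C:9](Cl)=[CH:7][CH2:2][C@:3]12Cl`. C9 carries one chlorine and C3 the other, and in the product `O=C1C=CC(=O)[C@@:3]2(Cl)[CH2:2][CH:7]=[C:9](Cl)[CH2:6][C@@H:8]12` C3 and C8 are the two carbons shared by the fused rings. At the saddle point the reacting atoms form a ring of six atoms, and its shape is endo.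

What has to be known before any number is quoted? A barrier is always a barrier at some level, counted from some zero. The saddle point and the minima on both sides were optimised at B3LYP-D3(BJ)/def2-SVP in the gas phase, and every other level named below is a single point on those structures. For what comes next, energies are given in electronic energy at B3LYP-D3(BJ)/def2-SVP in the gas phase, unless something else is named, and a barrier is counted from the separated molecules.

How high is the barrier at the level that found the geometries? The answer is a 7.6 kcal/mol barrier in electronic energy above the separated molecules at B3LYP-D3(BJ)/def2-SVP in the gas phase. What do the other levels make of the same saddle point and the same minima? The next level in turn yields a 10.8 kcal/mol barrier in electronic energy above the separated molecules at M06-2X/6-31G(d)//B3LYP-D3(BJ)/def2-SVP in the gas phase. Then come two levels that share a name and differ in basis set. One of them has a 12.2 kcal/mol barrier in electronic energy above the separated molecules at ωB97X-D/def2-SVP//B3LYP-D3(BJ)/def2-SVP in the gas phase. The other has a 13.8 kcal/mol barrier in electronic energy above the separated molecules at ωB97X-D/6-311+G(d,p)//B3LYP-D3(BJ)/def2-SVP in the gas phase.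

And how much energy separates the two sides of the step? The geometry's own level finds a reaction energy of -44.9 kcal/mol in electronic energy between the separate, relaxed molecules of the two sides at B3LYP-D3(BJ)/def2-SVP in the gas phase. The single points bring a reaction energy of -49.6 kcal/mol in electronic energy between the separate, relaxed molecules of the two sides at M06-2X/6-31G(d)//B3LYP-D3(BJ)/def2-SVP in the gas phase. After that stands a reaction energy of -52.6 kcal/mol in electronic energy between the separate, relaxed molecules of the two sides at ωB97X-D/def2-SVP//B3LYP-D3(BJ)/def2-SVP in the gas phase. The remaining value is a reaction energy of -47.6 kcal/mol in electronic energy between the separate, relaxed molecules of the two sides at ωB97X-D/6-311+G(d,p)//B3LYP-D3(BJ)/def2-SVP in the gas phase.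

A sceptic still wants the differences in the barrier spelled out, level by level, against the level of the geometries. Set against B3LYP-D3(BJ)/def2-SVP, M06-2X/6-31G(d)//B3LYP-D3(BJ)/def2-SVP raises the barrier, counted from the separated molecules, by 3.3 kcal/mol, both in electronic energy in the gas phase. Set against B3LYP-D3(BJ)/def2-SVP, ωB97X-D/def2-SVP//B3LYP-D3(BJ)/def2-SVP raises the barrier, counted from the separated molecules, by 4.6 kcal/mol, both in electronic energy in the gas phase. Set against B3LYP-D3(BJ)/def2-SVP, ωB97X-D/6-311+G(d,p)//B3LYP-D3(BJ)/def2-SVP raises the barrier, counted from the separated molecules, by 6.2 kcal/mol, both in electronic energy in the gas phase.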